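A: Start with the drawing: `COC(=O)[C:9]1=[C:7](c2ccccn2)[C@H:8]2O[C@@H:2]1[CH:4]=[CH:5]2>>COC(=O)[C:9]#[C:7]c1ccccn1.o1[cH:8][cH:5][cH:4][cH:2]1`. On the left, C9 carries the ester group and C7 carries the pyridine ring, bonded through the carbon next to the ring nitrogen. C9 and C7 share the ring double bond.

B: What are those two atoms bonded to in the bicycle?

A: C7 is bonded to C8, and C9 is bonded to C2. C8 and C2 each carry one hydrogen, and the ring oxygen joins them. C5 and C4 hold the other double bond, with C5 on C8 and C4 on C2.

B: And on the right?

A: The alkyne has the ester group at C9 and the pyridine ring at C7. The furan keeps C8, C5, C4, C2 and the oxygen.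

B: Which bonds change between the two sides?

A: C8-C7 and C2-C9 break. C8-C5 and C4-C2 rise to double bonds, C5-C4 drops to a single bond, and C9-C7 rises to a triple bond.

A: As drawn, from left to right, this step is a retro-Diels-Alder loss of an alkyne from a 7-oxanorbornadiene to a furan.

B: That leaves the energies open. How high is this saddle point, what is the reaction energy, and how far do those numbers differ from level to level? Where do the geometries come from?

A: The saddle point and the minima on both sides were optimised at B3LYP-D3(BJ)/def2-SVP, and every other level is a single point on those geometries. What follows is electronic energy at B3LYP-D3(BJ)/def2-SVP in the gas phase wherever nothing else is named, with each barrier counted from the reactant at its lowest located minimum.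

B: So what stands at the geometry's own level?

A: The calculation finds a barrier in electronic energy above the reactant at its lowest located minimum at B3LYP-D3(BJ)/def2-SVP in the gas phase that comes to 36.3 kcal/mol. The step as a whole carries a reaction energy in electronic energy between the separate, relaxed molecules of the two sides at B3LYP-D3(BJ)/def2-SVP in the gas phase that comes to 23.6 kcal/mol.

B: Which single point comes next, and what are its two numbers?

A: This single point has a barrier in electronic energy above the reactant at its lowest located minimum at B3LYP/def2-SVP//B3LYP-D3(BJ)/def2-SVP in the gas phase that comes to 35.7 kcal/mol. For the step as a whole it has a reaction energy in electronic energy between the separate, relaxed molecules of the two sides at B3LYP/def2-SVP//B3LYP-D3(BJ)/def2-SVP in the gas phase that comes to 13.7 kcal/mol. Going from B3LYP-D3(BJ)/def2-SVP to B3LYP/def2-SVP//B3LYP-D3(BJ)/def2-SVP, in electronic energy in the gas phase, moves the barrier, counted from the reactant at its lowest located minimum, by 0.6 kcal/mol, which counts as about the same.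

B: And the next one?

A: The step shows a barrier in electronic energy above the reactant at its lowest located minimum at B3LYP/6-31G(d)//B3LYP-D3(BJ)/def2-SVP in the gas phase that comes to 36.6 kcal/mol. Beside it stands a reaction energy in electronic energy between the separate, relaxed molecules of the two sides at B3LYP/6-31G(d)//B3LYP-D3(BJ)/def2-SVP in the gas phase that comes to 15.4 kcal/mol. Going from B3LYP-D3(BJ)/def2-SVP to B3LYP/6-31G(d)//B3LYP-D3(BJ)/def2-SVP, in electronic energy in the gas phase, moves the barrier, counted from the reactant at its lowest located minimum, by 0.3 kcal/mol, which counts as about the same.

B: What does the single point after that give?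

A: It gives a barrier in electronic energy above the reactant at its lowest located minimum at ωB97X-D/6-311+G(d,p)//B3LYP-D3(BJ)/def2-SVP in the gas phase that comes to 42.9 kcal/mol. With it comes a reaction energy in electronic energy between the separate, relaxed molecules of the two sides at ωB97X-D/6-311+G(d,p)//B3LYP-D3(BJ)/def2-SVP in the gas phase that comes to 24.0 kcal/mol. Going from B3LYP-D3(BJ)/def2-SVP to ωB97X-D/6-311+G(d,p)//B3LYP-D3(BJ)/def2-SVP, in electronic energy in the gas phase, raises the barrier, counted from the reactant at its lowest located minimum, by 6.6 kcal/mol.

B: One single point remains. What stands there?

A: This single point has a barrier in electronic energy above the reactant at its lowest located minimum at ωB97X-D/def2-TZVP//B3LYP-D3(BJ)/def2-SVP in the gas phase that comes to 42.1 kcal/mol. Next to it is a reaction energy in electronic energy between the separate, relaxed molecules of the two sides at ωB97X-D/def2-TZVP//B3LYP-D3(BJ)/def2-SVP in the gas phase that comes to 21.3 kcal/mol. Going from B3LYP-D3(BJ)/def2-SVP to ωB97X-D/def2-TZVP//B3LYP-D3(BJ)/def2-SVP, in electronic energy in the gas phase, raises the barrier, counted from the reactant at its lowest located minimum, by 5.8 kcal/mol.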